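Start with the groups on the reacting atoms in `CC(=O)[N-:2]/[N+:6](C)=[N:1]/C.CCO[C:7]#[CH:3]>>CCO[C:7]1=[CH:3][N:1](C)[N:6](C)[N:2]1C(C)=O`. N2 carries an acetyl group and the negative charge. N6, the middle nitrogen, carries a methyl group and the positive charge, and N1 at the other end carries a methyl group too. In the alkyne, C7 bears an ethoxy group and C3 bears a hydrogen.

The step drawn here, read from left to right, is a 1,3-dipolar cycloaddition of an azimine to an alkyne. Two bonds form, N1-C3 and N2-C7. N1-N6 drops to a single bond. The product has a five-membered ring, with three nitrogens in a row and two carbons joined by a double bond.

The forecaster reasoned that both partners were electron-rich and that their orbitals would match poorly. It reasoned that the acetyl group would spread the charge on N2 and slow that nitrogen as a nucleophile. The forecaster argued that the stiff linear alkyne would have to bend. It expected lone-pair repulsion to build up among the three substituted nitrogens in a row. The forecaster judged that these costs would decide the height of the barrier. For the reaction energy, the forecaster reasoned that two new sigma bonds would replace one pi bond of the alkyne and the delocalisation of the dipole. It thought the adjacent nitrogen lone pairs in the ring would cost some stability. It still expected a reaction that would run downhill.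

The level is ωB97M-V/def2-TZVP//B3LYP-D3(BJ)/def2-SVP in the gas phase, the energies are given in electronic energy and a barrier is counted from the separated molecules, unless something else is named. The calculation gives a 13.1 kcal/mol barrier above the separated molecules, in electronic energy at ωB97M-V/def2-TZVP//B3LYP-D3(BJ)/def2-SVP in the gas phase. The blind forecast of 17.0 kcal/mol for the barrier in electronic energy above the separated molecules at ωB97M-V/def2-TZVP//B3LYP-D3(BJ)/def2-SVP in the gas phase proved 3.9 kcal/mol too high.

Zero-point energy comes next, and the step carries a 14.3 kcal/mol barrier above the separated molecules, in electronic energy with zero-point energy at ωB97M-V/def2-TZVP//B3LYP-D3(BJ)/def2-SVP in the gas phase. Moving on to enthalpy, the same saddle point shows a 13.7 kcal/mol barrier above the separated molecules, in enthalpy at ωB97M-V/def2-TZVP//B3LYP-D3(BJ)/def2-SVP in the gas phase. Free energy is the next kind, and here the step has a 27.6 kcal/mol barrier above the separated molecules, in free energy (harmonic, 1 atm) at ωB97M-V/def2-TZVP//B3LYP-D3(BJ)/def2-SVP in the gas phase. With the low modes treated after Grimme, the figure reads as a 28.0 kcal/mol barrier above the separated molecules, in free energy (low modes after Grimme, 1 atm) at ωB97M-V/def2-TZVP//B3LYP-D3(BJ)/def2-SVP in the gas phase.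

The standard state of a free energy says at what concentration each molecule is counted: a gas at a fixed pressure, or a dissolved species at a fixed molarity. On the molar footing, the harmonic treatment yields a 25.7 kcal/mol barrier above the separated molecules, in free energy (harmonic, 1 M) at ωB97M-V/def2-TZVP//B3LYP-D3(BJ)/def2-SVP in the gas phase. The Grimme treatment on that footing yields a 26.1 kcal/mol barrier above the separated molecules, in free energy (low modes after Grimme, 1 M) at ωB97M-V/def2-TZVP//B3LYP-D3(BJ)/def2-SVP in the gas phase.

Now to where the step leads. The path ends on a -49.5 kcal/mol reaction energy between the minima at the two ends of the path, in electronic energy at ωB97M-V/def2-TZVP//B3LYP-D3(BJ)/def2-SVP in the gas phase. A further figure is a -48.3 kcal/mol reaction energy between the minima at the two ends of the path, in electronic energy at B3LYP-D3(BJ)/def2-SVP in the gas phase. The last figure is a -70.4 kcal/mol reaction energy between the separate, relaxed molecules of the two sides, in electronic energy at ωB97M-V/def2-TZVP//B3LYP-D3(BJ)/def2-SVP in the gas phase. The blind forecast of -38.0 kcal/mol for the reaction energy in electronic energy between the separate, relaxed molecules of the two sides at ωB97M-V/def2-TZVP//B3LYP-D3(BJ)/def2-SVP in the gas phase proved 32.4 kcal/mol too high.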